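In `COc1ccccc1[C:2](=O)[O:3]/[CH:7]=[CH:4]\[C:9](C)=[O:5]>>COc1ccccc1[C:2](=O)[O:5]/[C:9](C)=[CH:4]\[CH:7]=[O:3]`, the bond to be made is O5-C2 and the bond to be broken is O3-C2, and both lie at the acyl carbon C2. As drawn, from left to right, this step is a 1,5-shift of an acyl group between the two oxygens of an enol ester of a 1,3-dicarbonyl compound.

The reactant is an enol ester. A benzene ring carries a methoxy group on one carbon and the acyl carbon C2 on the neighbouring ring carbon. C2 bears that ring, a doubly bonded oxygen and the ester oxygen O3. O3 links C2 to C7, which bears one hydrogen and is doubly bonded to C4. C4 also bears one hydrogen and is singly bonded to C9, the ketone carbon, which carries a methyl group and the doubly bonded oxygen O5. O3 and C9 are drawn cis across the C4-C7 double bond.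

At C2, O5-C2 forms and O3-C2 breaks, while the benzene ring and the doubly bonded oxygen stay on C2. Each bond of the chain that joins O3 to O5 changes as drawn: O5-C9 drops to a single bond, C9-C4 rises to a double bond, C4-C7 drops to a single bond and C7-O3 rises to a double bond. The methyl group and the hydrogens on C4 and C7 stay on their carbons.

The product is an isomer of the reactant. O5 is now its ester oxygen, linking C2 to C9, and C9 bears the methyl group and the new double bond to C4. C7 is now an aldehyde carbon, with O3 as its carbonyl oxygen. O5 and C7 are drawn cis across the C9-C4 double bond.

Both barriers count from the reactant at its lowest located minimum, at B3LYP-D3(BJ)/def2-SVP in the gas phase, with geometries and harmonic frequencies of that level; in this class one molecule passes through the saddle point. Added here is the change in zero-point energy, the energy that a molecule's vibrations keep even at absolute zero. The barrier goes from 17.1 kcal/mol in electronic energy to 15.9 kcal/mol with zero-point energy: by -1.2 kcal/mol. Four in five of 213 counted reactions of the class show a correction from -0.9 kcal/mol to -0.3 kcal/mol, median -0.5 kcal/mol. What to try on a further reaction of the class: take off 0.5 kcal/mol, allow a margin of 0.4 kcal/mol; at least four cases in five stayed inside that. For this reaction the median correction gives 16.6 kcal/mol, the computed barrier 15.9 kcal/mol: a gap of 0.7 kcal/mol, outside the margin.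

How often such an estimate holds was counted on some computed cases of the class; for further cases it may hold less often.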